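`FC(F)(F)OC[C@:8]1([F:3])[N:7]=[N:9]1`

The bonds to watch are C8-N7, C8-N9 and N7-N9, in this reaction: `FC(F)(F)OC[C@:8]1([F:3])[N:7]=[N:9]1>>FC(F)(F)OC[C:8][F:3].[N:7]#[N:9]`. The step drawn here, read from left to right, is a loss of dinitrogen from a diazirine to a carbene.

One molecule stands on the left of the arrow, and two stand on the right. The molecule on the left is built around a three-membered ring of one carbon and two nitrogens, with a double bond between the nitrogens. The ring carbon is C8, and the ring nitrogens are N7 and N9. Besides N7 and N9, C8 carries fluorine F3 and a methylene group, whose oxygen bears a trifluoromethyl group. N7 and N9 carry no group of any kind: each is bonded within the ring alone. Two bonds break, C8-N7 and C8-N9, and with them the ring is gone. No bond joins two atoms that were unbonded on the left. N7-N9 rises to a triple bond in the same step. One product is dinitrogen, made of N7 and N9 alone. The other product is the carbene, in which C8 is drawn with two bonds. Neither side of the drawing shows a formal charge.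

Energies, geometries and harmonic frequencies alike come from B3LYP-D3(BJ)/def2-SVP, gas phase; the class is one in which one molecule becomes two; both reaction energies are taken between the separate, relaxed molecules of the two sides, the reactant side's energy being taken off the product side's; free energies are for ideal gases at 298.15 K, each species at 1 atm. In electronic energy the reaction energy is 12.1 kcal/mol, in free energy -1.2 kcal/mol: this step's correction comes to -13.3 kcal/mol. By itself the entropy term is -10.4 kcal/mol: each of the two products has translation and rotation of its own, where the one reactant had a single share; the rest of the correction, -2.9 kcal/mol, is zero-point energy and thermal enthalpy. Over all 8,144 computed steps in which one molecule becomes two, whatever their class, none larger than 24 non-hydrogen atoms, the correction has a median of -15.1 kcal/mol, and four in five lie between -17.1 kcal/mol and -13.3 kcal/mol; for a similar step of a class not counted here: take 15.1 kcal/mol off its electronic reaction energy; margin 2.0 kcal/mol. The margin is too narrow for some kinds of splitting, though, which take off about 18 kcal/mol. Among 107 counted steps of this class the median correction is -14.3 kcal/mol; -14.8 kcal/mol to -12.9 kcal/mol holds four in five; this step's own correction lies inside that range. For a further step of the class: take 14.3 kcal/mol off its electronic reaction energy to obtain the one in free energy; margin 1.4 kcal/mol, that range's farthest reach from its median; such a margin covers the correction alone and says nothing of how accurate either reaction energy is. This step by the coarser rule: -3.0 kcal/mol, against -1.2 kcal/mol from the calculation, a gap of 1.8 kcal/mol, inside that rule's margin of 2.0 kcal/mol. Worked with the class's median, 12.1 kcal/mol less 14.3 kcal/mol comes to -2.2 kcal/mol, 1.0 kcal/mol from the computed -1.2 kcal/mol, inside the class's margin of 1.4 kcal/mol; here the class's rule comes nearer. This step's electronic reaction energy is better taken from ωB97M-V/def2-TZVP, which on the same geometries gives +5.8 kcal/mol.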